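In `C[C:5](=O)/[N+:9]([O-:8])=[N:3]\O>>C[C:5](=O)[O:8]/[N:9]=[N:3]/O`, C5-O8 has to form and C5-N9 has to break. Sorted by what happens to the bonds, this step stands with steps that start from one molecule, from a public data set, recomputed alike, in which likewise a carbon-oxygen bond forms and a carbon-nitrogen bond breaks. The class takes in which changing bonds share an atom and leaves out all else in a structure; in size the members go up to 10 non-hydrogen atoms. The reactant is an open chain. At one end stands an acetyl group: its carbonyl carbon C5 bears a methyl group and a doubly bonded oxygen, and its third bond runs to N9. N9 carries a formal positive charge and is joined by a double bond to N3, which bears a hydroxyl group. O8 is a terminal oxygen on N9 with a formal negative charge, so the molecule is neutral overall, with opposite formal charges on adjacent atoms. C5 and O8 share the neighbour N9. In the step, the acetyl group passes from N9 to O8. At the saddle point three of the four labelled atoms form a ring, and the other labelled atom lies outside it. The product carries the acetyl group on O8, which now links C5 to N9, and the formal charges on N9 and O8 are gone. Both barriers are electronic energies in the gas phase, counted from the minimum at the reactant end of the path, on geometries from B3LYP-D3(BJ)/def2-SVP. From B3LYP/def2-SVP to B3LYP-D3(BJ)/def2-SVP this step's barrier goes from 21.4 kcal/mol to 22.3 kcal/mol: by +0.9 kcal/mol. The class's own record, 145 steps computed alike: a median move of +0.8 kcal/mol, eight of ten from +0.2 kcal/mol to +1.2 kcal/mol: this step lies inside that span. For a next step computed alike expect the barrier at B3LYP-D3(BJ)/def2-SVP within 0.6 kcal/mol of its barrier at B3LYP/def2-SVP plus the class's median: of the steps counted, eight of ten or more bear that out. This step's own barriers, 21.4 kcal/mol at B3LYP/def2-SVP and 22.3 kcal/mol at B3LYP-D3(BJ)/def2-SVP, differ by 0.9 kcal/mol; with the median added the sum reads 22.2 kcal/mol and misses by 0.1 kcal/mol: within the allowance. This step belongs to the 145 steps counted.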